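`Fc1ccc([C@@H:6]2[CH2:3][CH:7]=[N:9]2)cc1>>Fc1ccc(/[CH:6]=[N:9]/[CH:7]=[CH2:3])cc1`

`O=[N+]([O-])c1ccc([C@H:6]2[CH2:3][CH:7]=[N:9]2)cc1>>O=[N+]([O-])c1ccc(/[CH:6]=[N:9]/[CH:7]=[CH2:3])cc1`

Each of the two reactions drawn here, read from left to right, is a four-electron ring opening of a 1-azetine.

Both reactions share one core: a four-membered ring of three carbon atoms and one nitrogen atom, with one carbon-nitrogen double bond in it. Around the ring, C6 is bonded to C3, C3 to C7, C7 to N9, and N9 back to C6. C3 is a methylene carbon, C7 carries one hydrogen and is double-bonded to N9, and C6 carries one hydrogen and a phenyl ring. In the 4-fluorophenyl member and the 4-nitrophenyl member alike, the one bond that breaks is C3-C6, and the ring opens there. C3-C7 rises to a double bond, N9-C6 rises to a double bond, and C7-N9 drops to a single bond. The phenyl ring is bonded directly to C6, one end of the breaking bond. The one group that is changed stands on that phenyl ring, at the para carbon, opposite the ring carbon bonded to C6: a fluorine atom in the 4-fluorophenyl member, a nitro group in the 4-nitrophenyl member. Each product is an open chain in which a vinyl group sits on the nitrogen of an imine, and the substituted phenyl ring sits on the imine carbon.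

A gap is called only where it is larger than 1.0 kcal/mol; electronic energy and the gas phase hold for every barrier here; the energies at both levels rest on the geometries optimised at B3LYP-D3(BJ)/def2-SVP; the two barriers have one kind of zero: the reactant at its lowest located minimum.

At B3LYP/def2-SVP the barrier is 25.3 kcal/mol for the 4-fluorophenyl member and 26.4 kcal/mol for the 4-nitrophenyl member: the 4-fluorophenyl member has the lower one, by 1.1 kcal/mol.

At B3LYP-D3(BJ)/def2-SVP one finds a barrier of 25.5 kcal/mol for the 4-fluorophenyl member and of 26.7 kcal/mol for the 4-nitrophenyl member, a gap of 1.2 kcal/mol with the 4-fluorophenyl member as the lower.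

Going from B3LYP/def2-SVP to B3LYP-D3(BJ)/def2-SVP, the barrier of the 4-fluorophenyl member moves by +0.2 kcal/mol, that of the 4-nitrophenyl member by +0.3 kcal/mol; with its sign, as the 4-nitrophenyl member's barrier less the 4-fluorophenyl member's, the gap reads +1.1 kcal/mol and then +1.2 kcal/mol: a move of 0.1 kcal/mol.

Over 399 counted pairs, made of 336 reactions of this class, the sizes of the moves have these medians: 0.3 kcal/mol for a barrier, 0.2 kcal/mol for a gap; for eight of ten gaps the move is 0.8 kcal/mol or less; where the gap is called at B3LYP/def2-SVP, in 266 pairs, the order holds at B3LYP-D3(BJ)/def2-SVP in 254, turns in none and is too close to call in 12; this pair is among those counted.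

Turning to a further pair of the class, the gap at B3LYP-D3(BJ)/def2-SVP is usually found within 0.8 kcal/mol of the gap at B3LYP/def2-SVP; a barrier by itself moves by 0.3 kcal/mol in the median, more than a gap (0.2 kcal/mol) but less than twice as far; these numbers are on the change of level alone, not on how true either level is.

Worked on this pair: a move of 0.1 kcal/mol, within the 0.8 kcal/mol that eight of ten keep; the order of the two holds, with the 4-fluorophenyl member the lower at B3LYP/def2-SVP as at B3LYP-D3(BJ)/def2-SVP.

How often such an estimate holds was counted on some computed cases of the class; for further cases it may hold less often.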